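The forecaster could see the structures, the bonds that change, the level, the medium and the question asked, and it could see no number of the calculation. Partner A is `[NH:8]=[NH+:6][NH-:5]`, which bears N5, N6 and N8, and partner B is `[CH2:7]=[CH2:4]`, which bears C4 and C7. As drawn, partner A is an open chain of three nitrogens in the order N8, N6, N5, and each of them bears one hydrogen. N8 is joined to N6 by a double bond and N6 to N5 by a single bond, with a formal positive charge on N6 and a formal negative charge on N5. Partner B has C7 and C4 joined by a double bond, with two hydrogens on each carbon. The product is a saturated five-membered ring of three nitrogens and two carbons, with the atoms in the sequence N8, N6, N5, C4, C7. Two bonds form: N8-C7 and N5-C4 are the new bonds, one at each end of the chain. N8-N6 drops to a single bond, and C7-C4 drops to a single bond.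

The forecaster mistook the formally anionic end at N5 for the more nucleophilic terminus of the chain, though N5 and N8 are in fact equivalent by resonance. The forecaster concluded that N5-C4 should lead the bond formation and that this bond should be somewhat shorter than N8-C7 at the transition state. The forecaster argued that the gap should stay modest because partner B would offer no polarisation of its own to amplify it. Both lengths were expected to lie in the range of cycloadditions between neutral, unactivated partners. The forecaster thought that the frontier-orbital match would be poor because partner B would bring no activating substituent. That should make the barrier relatively high for this kind of addition, though the forecaster judged partner A a fairly reactive species. Counted from the weakly bound complex, the free-energy barrier should mainly reflect electronic distortion. The transition state was expected to be central, with bond formation under way and the new bonds still long.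

In the calculation the addition passes one saddle point with a single imaginary frequency of 497i cm-1, and the path runs in one stage. The optimised structure has an N8-C7 distance of 2.14 Å at the transition state. The forecast of 2.30 Å for N8-C7 came out 0.16 Å too long. At the other end of the chain the saddle point has an N5-C4 distance of 2.14 Å; the forecast of 2.15 Å for N5-C4 came out 0.01 Å too long, which counts as a hit. The ring closes with an N8-C7 distance of 1.47 Å at the product end of the path and an N5-C4 distance of 1.47 Å.

For how far the bonds have come, the bond orders are of Wiberg's kind, in the IAO basis and the charges are IAO charges, at B3LYP-D3(BJ)/def2-SVP. The forming bonds show an N8-C7 bond order of 0.42 at the transition state and an N5-C4 bond order of 0.42. The bonds of the chain stand at an N8-N6 bond order of 1.31 and an N6-N5 bond order of 1.31, beside a C7-C4 bond order of 1.54. On average the two forming bonds stand at 41% of their change in bond order, with a synchronicity of 1.00 at the transition state. At the transition state, N5-C4 and N8-C7 are about equally far along, and along the path N5-C4 and N8-C7 change together. Across the saddle point, of the stretching of the two forming bonds in the imaginary mode, N8-C7 makes up 50%. The blind forecast that the transition state would be central holds: the saddle point is central.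

For the energies, the level is ωB97M-V/def2-TZVP//B3LYP-D3(BJ)/def2-SVP in the gas phase and the energies are given in free energy (harmonic, 1 atm), unless something else is named; a barrier is counted from the complex of the two partners. Each partner has to change shape on the way to the saddle point. The electronic distortion energy of partner B at B3LYP-D3(BJ)/def2-SVP in the gas phase, 8.2 kcal/mol, is smaller than that of partner A, 18.8 kcal/mol. For the whole step, the calculation gives a reaction energy of -28.8 kcal/mol in free energy (harmonic, 1 atm) between the minima at the two ends of the path at ωB97M-V/def2-TZVP//B3LYP-D3(BJ)/def2-SVP in the gas phase. Last comes the climb from the complex, taken at five levels. The barrier in free energy (harmonic, 1 atm) above the complex of the two partners in the gas phase, always with the saddle point and the minima on both sides as optimised at B3LYP-D3(BJ)/def2-SVP, comes to 20.7 kcal/mol at B3LYP-D3(BJ)/def2-SVP, 22.9 kcal/mol at M06-2X/def2-TZVP, 23.9 kcal/mol at ωB97X-D/6-311+G(d,p), 24.8 kcal/mol at ωB97X-D/def2-TZVP and 22.8 kcal/mol at ωB97M-V/def2-TZVP. The blind forecast of 22.0 kcal/mol for the barrier in free energy (harmonic, 1 atm) above the complex of the two partners at ωB97M-V/def2-TZVP//B3LYP-D3(BJ)/def2-SVP in the gas phase came out 0.8 kcal/mol too low, which counts as a hit.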